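`C=[C:6]([C:1](C)=O)[CH2:9]C`

Three bonds have to change hands in this fragmentation: C1-H9 forms, while C9-H9 and C1-C6 break. Between the drawn structures C9-C6 rises to a double bond. The reacting atoms C1, H9, C9 and C6 form a ring of four atoms at the transition state. In the reactant `C=[C:6]([C:1](C)=O)[CH2:9]C` the acetyl carbon C1 and the saturated carbon C9 are both bonded to C6, and H9 sits on C9. In the products the former H9 sits on C1 of the aldehyde `CC=O`, and C6 is the central carbon of the allene `C=C=CC`.

The second reaction has the reactant `C=[C:6]([C:1](C)=O)[CH3:9]` and gives `C=[C:6]=[CH2:9]` beside the same aldehyde. The one change is the group on C9: methyl in one member, hydrogen in the other. The varied group therefore stands directly on a reacting atom, the carbon that gives up H9 and gains double-bond character toward C6. What does this do to the barrier? Which of the changing bonds shows the difference at the transition state, the bond to hydrogen on C9 itself or the carbon-carbon bond one atom away?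

For the numbers that follow, energies are given in electronic energy at B3LYP-D3/TZVP in the gas phase, unless something else is named, and a barrier is counted from the reactant as the data set optimised it on its own. The energies are the RGD1 data set's own, at B3LYP-D3/TZVP; the set assigned each saddle point to its reaction with a trained classifier and reports no path followed from any of them at a DFT level; bond orders and charges are ours, at B3LYP-D3(BJ)/def2-SVP on the data set's geometries. In the calculation, from the hydrogen member to the methyl member the barrier in electronic energy at B3LYP-D3/TZVP in the gas phase (above the reactant as the data set optimised it on its own) goes down by 9.6 kcal/mol, from 96.3 kcal/mol to 86.7 kcal/mol.

On the products' side, the reaction energy in electronic energy at B3LYP-D3/TZVP in the gas phase (between the molecules of the two sides, each as the data set optimised it on its own) for the methyl member, 38.1 kcal/mol, is lower than that for the hydrogen member, 40.2 kcal/mol. As for the position of the saddle point, the transition state is late in both members.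

For the bonds, by bond order is meant the Wiberg bond order in the IAO basis, at B3LYP-D3(BJ)/def2-SVP on the data set's geometries. The group stands on C9. The bonds to ask about next are C9-H9 and its counterpart C1-H9, which receives the same hydrogen. The computed bond orders show that the two members are about the same in the mean share of their change in bond order that the three forming and breaking bonds have made, the share of its change in bond order that C1-H9 has made and the share of its change in bond order that C9-H9 has made, all at the transition state. Within the methyl member, at the transition state of the methyl member, C9-H9 and C1-H9 are about equally far along.

That leaves C1-C6, the bond between the acetyl carbon and the carbon next to C9. In the methyl member, C9-H9 is further along than C1-C6 at the transition state of the methyl member, and C1-H9 is further along than C1-C6 at the transition state of the methyl member. In the hydrogen member, C9-H9 is further along than C1-C6 at the transition state of the hydrogen member, and at the transition state of the hydrogen member, C1-C6 is less advanced than C1-H9. Setting the two members side by side for this bond, the share of its change in bond order that C1-C6 has made at the transition state of the hydrogen member, 33%, is larger than that at the transition state of the methyl member, 23%. On how evenly the bonds change, the synchronicity at the transition state of the methyl member, 0.68, is smaller than that at the transition state of the hydrogen member, 0.77.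

How does the share made by C1-C6 go with the barrier in this pair? In this pair the lower barrier in electronic energy at B3LYP-D3/TZVP in the gas phase goes with the smaller share of its change in bond order that C1-C6 has made at the transition state.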